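`C[C@@:5](c1ccc(F)cc1)([CH3:7])[O:2][CH:9]=[O:3]>>C[C:5](c1ccc(F)cc1)=[CH2:7].[O:2]=[CH:9][OH:3]`

`CC(C)[C@@:5](C)([CH3:7])[O:2][CH:9]=[O:3]>>CC(C)[C:5](C)=[CH2:7].[O:2]=[CH:9][OH:3]`

Read from left to right, both reactions drawn here are of one class: each is an ester pyrolysis (syn elimination of an acid from a carboxylic or carbonic ester).

In the 4-fluorophenyl member and the isopropyl member alike, the reacting core is a formate ester of a tertiary carbon. C5 carries O2, O2 is bonded to the formyl carbon C9, and C9 carries the carbonyl oxygen O3; C5 also bears a methyl group and a second methyl carbon, C7, which holds H7. The H7-O3 bond forms, while the H7-C7 bond and the C5-O2 bond break. C7-C5 rises to a double bond, O2-C9 rises to a double bond, and C9-O3 drops to a single bond. At the transition state the reacting atoms form a ring of six atoms: H7, C7, C5, O2, C9 and O3. The one change between the two members is the remaining substituent on C5, an atom that loses its bond to O2. In the 4-fluorophenyl member this is a benzene ring joined to C5 through a ring carbon, with fluorine on the ring position opposite. In the isopropyl member it is a branched alkyl group joined to C5 through its central carbon. Each reaction gives formic acid, built from O2, C9, O3 and H7, and an alkene with a C7-C5 double bond, a methylene end at C7, and at C5 the methyl group and the group that differs.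

The barriers are given in electronic energy, all of them at B3LYP-D3(BJ)/def2-SVP; each structure is the one optimised in the gas phase, with the solvent model added by a single-point calculation; two barriers that lie 1.0 kcal/mol or less apart count as too close to call; the zero of both barriers is the reactant at its lowest located minimum. In the gas phase the barrier is 37.4 kcal/mol for the 4-fluorophenyl member and 38.7 kcal/mol for the isopropyl member; the gap is 1.3 kcal/mol, and the lower barrier is the 4-fluorophenyl member's. In a conductor-like polarizable continuum model of acetonitrile, the 4-fluorophenyl member has a barrier of 35.0 kcal/mol and the isopropyl member one of 36.5 kcal/mol, a gap of 1.5 kcal/mol with the 4-fluorophenyl member as the lower. Between the gas phase and the conductor-like model of acetonitrile the two barriers move by -2.4 kcal/mol (the 4-fluorophenyl member) and -2.2 kcal/mol (the isopropyl member): the gap (the isopropyl member's barrier less the 4-fluorophenyl member's) goes from +1.3 kcal/mol to +1.5 kcal/mol and so moves by 0.2 kcal/mol. Over 157 counted pairs, made of 169 reactions of this class, the same change of medium moves a barrier by 0.6 kcal/mol in the median and a pair's gap by 0.6 kcal/mol, sizes without sign; eight of ten gaps move by 1.4 kcal/mol or less; counted over the 105 pairs whose gap is called in the gas phase: the same order in the conductor-like model of acetonitrile in 99, the other order in none, too close to call in 6; the count takes in this pair too. If a further pair of this class is in question, the gap in the conductor-like model of acetonitrile is usually found within 1.4 kcal/mol of the gap in the gas phase; a barrier's own median move, 0.6 kcal/mol, does not exceed a gap's 0.6 kcal/mol; how true the continuum model is lies outside these numbers. The gap of this pair moves by 0.2 kcal/mol, which lies within the 1.4 kcal/mol that covers eight cases of ten; the order of the two holds, with the 4-fluorophenyl member the lower in the gas phase as in the conductor-like model of acetonitrile.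

How often such an estimate holds was counted on some computed cases of the class; for further cases it may hold less often.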